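`c1ccc2n(c(C([NH:5][CH:7]3[CH2:3][CH2:8][N:4]([CH2:6][CH2:9]3)[C:2](=O)[NH2:1])=O)cc2c1)Cc1cc(-c2ccc(s2)Cl)on1`

A benzene ring fused to a pyrrole ring forms an indole; its nitrogen carries a methylene bridge to an isoxazole, which is joined by a single bond to a chlorothiophene, and the indole carbon beside that nitrogen carries a carbonyl leading through the amide nitrogen N5 to C7 of a piperidine ring: `c1ccc2n(c(C([NH:5][CH:7]3[CH2:3][CH2:8][N:4]([CH2:6][CH2:9]3)[C:2](=O)[NH2:1])=O)cc2c1)Cc1cc(-c2ccc(s2)Cl)on1`. Energies and structures were taken from a neural network potential named OrbMol v2. The moving part is the piperidine itself, the ring C6-C9-C7-C3-C8-N4. C7 holds N5 and one hydrogen, and C3, C8, C6 and C9 are methylene groups. Across the ring, N4 is bonded to the urea carbon C2, which bears a carbonyl oxygen and the terminal nitrogen N1. The step is a piperidine ring moving out of its chair. The drawing leaves several questions open. Which way does N5 point from C7 in the chair, and is this chair the lower of the pair? What shape does the ring reach at the end of the step? How strongly is the ring puckered along the way, and does N4 stay flat under the urea at the top of the barrier? In the chair, N5 on C7 is axial. Whether this chair is the lower of the two was not computed. A chair lies at the start and a twist-boat at the end. The total pucker of the ring reads 0.59 Å at the top of the barrier, against 0.55 Å in the chair and 0.75 Å in the twist-boat. The departure from flat about C2-N4 is about 5° at the top of the barrier. The potential imitates ωB97M-V/def2-TZVPD. The energies follow along the same path, from the chair to the twist-boat. Barriers count from the starting minimum, as gas-phase electronic energy, unless noted. The path crosses a 5.2 kcal/mol barrier in electronic energy. The path started from one starting conformer. The end minus the start comes to 0.3 kcal/mol in electronic energy, and the two count as level. Thermal corrections give 5.4 kcal/mol as the free energy of activation at 298 K (low modes after Grimme). The free energy of the step at 298 K comes to 1.1 kcal/mol. This is the first leg of a ring inversion; the way on to the other chair was not computed.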